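Groups at the reacting atoms, as drawn in `[H]/N=[C:1](/C)[O:7]C/[CH:3]=[C:2](/C)O>>[H]/N=[C:1](/C)[C@:2](C)(O)[C@@H:3]1C[O:7]1`: C1 carries a methyl group and a doubly bonded nitrogen that bears a hydrogen, C2 carries a methyl group and a hydroxyl group, and C3 carries one hydrogen and a methylene carbon, which is the link to O7. The bonds that change in this step: a carbon-carbon bond forms, a carbon-oxygen bond forms, a carbon-oxygen bond breaks and a carbon-carbon double bond becomes a single bond; the members of its class, steps that start from one molecule, drawn from a public data set and recomputed here, share this pattern. Of a structure only the changing bonds, and which of them have an atom in common, decide on membership; 10 non-hydrogen atoms is the largest member's size. The reactant is an open chain: an imidate, with O7 as its oxygen, joined through the methylene carbon to an enol whose double bond is C2-C3. C1-O7 breaks. C1-C2 forms, joining the imine carbon to the enol carbon that bears the hydroxyl group. C3-O7 forms, tying O7 to the carbon next to its methylene neighbour, and C2-C3 drops to a single bond. At the saddle point the reacting atoms C1, C2, C3 and O7 form a ring of four atoms. New in the product is an epoxide ring of three atoms, O7, C3 and the methylene carbon, and C2 now has four single bonds, to C1, C3, the methyl group and the hydroxyl group. C1 bears C2 in place of O7, and C2 and C3 are drawn with defined stereochemistry. Gas phase, electronic energies, barriers from the minimum at the reactant end of the path; the geometries come from B3LYP-D3(BJ)/def2-SVP. -3.5 kcal/mol: by so much this step's barrier moves from M06-2X/def2-TZVP, 88.2 kcal/mol, to ωB97M-V/def2-TZVP, 84.7 kcal/mol. The 125 steps of its class computed alike show -2.7 kcal/mol in the median for that change, eight of ten between -3.8 kcal/mol and -1.8 kcal/mol: this step lies inside that span. For a next step computed alike expect the barrier at ωB97M-V/def2-TZVP within 1.1 kcal/mol of its barrier at M06-2X/def2-TZVP plus the class's median: it held in eight of ten or more of these steps. If nothing is added, this step's barrier at M06-2X/def2-TZVP is 3.5 kcal/mol off the one at ωB97M-V/def2-TZVP; the class's median added gives a sum of 85.5 kcal/mol, 0.8 kcal/mol away: within the allowance. This step is itself among the 125 steps counted.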